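The forecaster saw the two structures, the bonds that change, the level and the medium, and it saw no number from the calculation. The reaction as drawn is `C=C[N:9]=[N+:1]=[N-:5].COC(OC)[C:3](C)=[CH2:6]>>C=C[N:9]1[N:1]=[N:5][C@:3](C)(C(OC)OC)[CH2:6]1`. As drawn, from left to right, this step is a 1,3-dipolar cycloaddition of an azide to an alkene. Partner A is `C=C[N:9]=[N+:1]=[N-:5]`, which bears N1, N5 and N9, and partner B is `[CH2:6]=[C:3](C)C(OC)OC`, which bears C3 and C6.

The drawing can be read straight off. The azide chain runs N9, N1, N5, with the vinyl group on N9 and N5 at the open end. In the alkene, C6 is a bare methylene end, and C3 carries a methyl group and a dimethoxymethyl group. Two bonds form, N9-C6 and N5-C3. The product ring holds N9, N1, N5, C3 and C6, five atoms in all.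

The forecaster reasoned that the vinyl group would make the azide somewhat less reactive than a plain alkyl azide. It expected the cost of bringing two molecules together to count in the barrier, and it thought the vinyl group and the load on C3 would push that barrier upward. The forecaster argued that C3 would be the hard end to reach, because it would become quaternary in the product. It reasoned that the open C6 end would be the easy point of attack. N5-C3 should therefore stay clearly longer than N9-C6 at the transition state. The alkene was thought to be only weakly polarized, so the difference should be moderate. The forecaster judged that the transition state would be central, with both new bonds still stretched.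

The optimised saddle point has N9-C6 measuring 2.16 Å at the transition state. The forecast of 2.12 Å for N9-C6 was 0.04 Å too short, which counts as a hit. The other new bond, at the substituted carbon, shows N5-C3 measuring 2.16 Å. The forecast of 2.32 Å for N5-C3 was 0.16 Å too long. Side by side, N9-C6 at the transition state, 2.16 Å, and N5-C3, 2.16 Å, are about the same. For scale, the finished ring has N9-C6 measuring 1.46 Å at the product end of the path and N5-C3 measuring 1.50 Å.

Bond orders come next. Charges are IAO charges and bond orders are Wiberg bond orders in the IAO basis, at B3LYP-D3(BJ)/def2-SVP. The structure at the saddle point carries N9-C6 with a bond order of 0.32 at the transition state and N5-C3 with a bond order of 0.33. The old bonds are still in play: the azide chain has N9-N1 with a bond order of 1.39 and N1-N5 with a bond order of 2.11, and the alkene carbons keep C6-C3 with a bond order of 1.53. How far along is the step at this point? The two forming bonds have made 33% of their change in bond order on average. The blind forecast that the transition state would be central does not hold: the saddle point is early. Along the path the bonds change in one stage.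

Next, the traffic between the partners. Partner B has given up 0.07 e of charge at the transition state, and partner A has taken up 0.07 e of charge at the transition state. On the orbital side, the gap from the HOMO of partner B to the LUMO of partner A at B3LYP-D3(BJ)/def2-SVP, 5.8 eV, is smaller than the gap from the HOMO of partner A to the LUMO of partner B at B3LYP-D3(BJ)/def2-SVP, 6.9 eV.

That leaves the energy. Energies are given in free energy (harmonic, 1 atm) at ωB97X-D/def2-TZVP//B3LYP-D3(BJ)/def2-SVP in the gas phase and a barrier is counted from the separated molecules, unless something else is named. Bending the partners into shape comes at a price: the electronic distortion energy of partner A at B3LYP-D3(BJ)/def2-SVP in the gas phase, 21.0 kcal/mol, is larger than that of partner B, 7.4 kcal/mol. Once they touch, the calculation has an electronic interaction energy of -15.7 kcal/mol between the two distorted partners at the transition state at B3LYP-D3(BJ)/def2-SVP in the gas phase. The step as a whole comes to a -16.0 kcal/mol reaction energy between the separate, relaxed molecules of the two sides, in free energy (harmonic, 1 atm) at ωB97X-D/def2-TZVP//B3LYP-D3(BJ)/def2-SVP in the gas phase. The climb to the saddle point starts with a 12.8 kcal/mol barrier above the separated molecules, in electronic energy at B3LYP-D3(BJ)/def2-SVP in the gas phase. Last comes a 34.9 kcal/mol barrier above the separated molecules, in free energy (harmonic, 1 atm) at ωB97X-D/def2-TZVP//B3LYP-D3(BJ)/def2-SVP in the gas phase. The blind forecast of 28.5 kcal/mol for the barrier in free energy (harmonic, 1 atm) above the separated molecules at ωB97X-D/def2-TZVP//B3LYP-D3(BJ)/def2-SVP in the gas phase was 6.4 kcal/mol too low.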